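Notes on this step, starting from the drawing: `CC(C)/[CH:1]=[S+:4]/[O-:3].COC(OC)[C:7]#[CH:6]>>COC(OC)[C:7]1=[CH:6][C@H:1](C(C)C)[S:4][O:3]1`. C1 carries one hydrogen and the isopropyl group and is double-bonded to S4, and S4 bears O3. In the alkyne, C6 is the terminal carbon with its hydrogen, and C7 carries the dimethoxymethyl group.

As drawn, from left to right, this step is a 1,3-dipolar cycloaddition of a sulfine (a thiocarbonyl oxide) to an alkyne.

C1-C6 forms and O3-C7 forms. C1-S4 drops to a single bond, and C6-C7 goes from triple to double. The product ring as drawn has five members: C1, S4, O3, C7 and C6.

How high should the barrier be? The forecaster reasoned that alkynes would be less willing partners than alkenes because their geometry would cost more to distort. It judged the sulfine a dipole of only moderate reactivity. It thought the dimethoxymethyl group would activate the alkyne only slightly. The isopropyl group should add some resistance as C1 pyramidalizes.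

The reaction energy was expected to be clearly downhill. The forecaster reasoned that two new sigma bonds would replace a weak carbon-sulfur pi bond and one alkyne pi bond. It expected the charge-separated dipole to be neutralized. It also expected a weak sulfur-oxygen single bond to temper the gain.

Now the numbers. The level is ωB97M-V/def2-TZVP//B3LYP-D3(BJ)/def2-SVP in the gas phase and the energies are given in electronic energy, unless something else is named; a barrier is counted from the separated molecules. The calculation arrives at a barrier in electronic energy above the separated molecules at ωB97M-V/def2-TZVP//B3LYP-D3(BJ)/def2-SVP in the gas phase that comes to 20.3 kcal/mol. The blind forecast of 21.0 kcal/mol for the barrier in electronic energy above the separated molecules at ωB97M-V/def2-TZVP//B3LYP-D3(BJ)/def2-SVP in the gas phase lies 0.7 kcal/mol over the calculated value and counts as a hit.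

The same saddle point can be quoted in other kinds of energy. First stop is a barrier in electronic energy with zero-point energy above the separated molecules at ωB97M-V/def2-TZVP//B3LYP-D3(BJ)/def2-SVP in the gas phase that comes to 21.1 kcal/mol. Enthalpy is next, with a barrier in enthalpy above the separated molecules at ωB97M-V/def2-TZVP//B3LYP-D3(BJ)/def2-SVP in the gas phase that comes to 20.7 kcal/mol. Free energy then brings a barrier in free energy (harmonic, 1 atm) above the separated molecules at ωB97M-V/def2-TZVP//B3LYP-D3(BJ)/def2-SVP in the gas phase that comes to 33.5 kcal/mol. The low modes come next, with a barrier in free energy (low modes after Grimme, 1 atm) above the separated molecules at ωB97M-V/def2-TZVP//B3LYP-D3(BJ)/def2-SVP in the gas phase that comes to 34.8 kcal/mol.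

The standard state of a free energy for dissolved molecules is the reference concentration that every species is taken to have, unit molarity for each. On that footing the step shows a barrier in free energy (harmonic, 1 M) above the separated molecules at ωB97M-V/def2-TZVP//B3LYP-D3(BJ)/def2-SVP in the gas phase that comes to 31.6 kcal/mol. The low-mode version is a barrier in free energy (low modes after Grimme, 1 M) above the separated molecules at ωB97M-V/def2-TZVP//B3LYP-D3(BJ)/def2-SVP in the gas phase that comes to 32.9 kcal/mol.

How far apart do the two starting points lie? Counted from the complex of the two partners the barrier in electronic energy at B3LYP-D3(BJ)/def2-SVP in the gas phase is 8.7 kcal/mol higher than counted from the separated molecules. One caution: in a basis of this size each partner borrows the other's basis functions once the two are close, which lowers the complex and the transition state by a few kcal/mol against the separated molecules (basis-set superposition). The complex is the minimum at the reactant end of the path, a starting point of its own. Counting from there, the step shows a barrier in electronic energy above the complex of the two partners at ωB97M-V/def2-TZVP//B3LYP-D3(BJ)/def2-SVP in the gas phase that comes to 25.4 kcal/mol. The free-energy count at the same standard state shows a barrier in free energy (harmonic, 1 M) above the complex of the two partners at ωB97M-V/def2-TZVP//B3LYP-D3(BJ)/def2-SVP in the gas phase that comes to 29.2 kcal/mol.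

Where does the step lead? The step has a reaction energy in electronic energy between the separate, relaxed molecules of the two sides at ωB97M-V/def2-TZVP//B3LYP-D3(BJ)/def2-SVP in the gas phase that comes to -57.2 kcal/mol. The blind forecast of -38.0 kcal/mol for the reaction energy in electronic energy between the separate, relaxed molecules of the two sides at ωB97M-V/def2-TZVP//B3LYP-D3(BJ)/def2-SVP in the gas phase lies 19.2 kcal/mol over the calculated value. The path has a reaction energy in electronic energy between the minima at the two ends of the path at ωB97M-V/def2-TZVP//B3LYP-D3(BJ)/def2-SVP in the gas phase that comes to -52.0 kcal/mol. The same path shows a reaction energy in electronic energy between the minima at the two ends of the path at B3LYP-D3(BJ)/def2-SVP in the gas phase that comes to -62.0 kcal/mol.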